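The forecaster thought first of the reaction as a whole: `S1(=O)(CC(N(C1)CCC[C:8]#[CH:5])=O)=O.c1(ccc([N:1]=[N+:3]=[N-:2])cc1)OC>>c1c(OC)ccc(-[n:1]2[cH:5][c:8](CCCN3CS(CC3=O)(=O)=O)[n:2][n:3]2)c1`. The reaction is a cycloaddition of an azide to a terminal alkyne that gives the 1,4-triazole. The forecaster had the drawings, the bonds that change, the method and the questions, but no number. The forecaster reasoned that both new bonds should form in one step. The forecaster judged the alkyne to be unactivated. The forecaster argued that the sulfonyl and lactam groups were too remote from C8 to have much electronic effect on the triple bond. The forecaster thought that the para-methoxy group would make the azide a little richer in electrons and would do little for a nearly neutral alkyne. The forecaster expected the barrier of a typical azide and alkyne pair, with the bending of both partners as its main cost. Dispersion attraction between the aryl ring and the alkyne fragment should trim that cost somewhat, the barrier being counted from separated molecules.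

For the two forming bonds, the forecaster expected only a mild inequality. The alkyl group on C8 should add some hindrance at that end. The forecaster reasoned that the terminal azide nitrogen N2 would be unhindered, mistook it for the more nucleophilic end, which in an azide is the substituted nitrogen N1, and so expected N2 to run a little ahead. On that premise, N1 was thought to be the less reactive end, and its aryl ring should make its approach to C5 somewhat later. The forecaster concluded that C8-N2 would be slightly shorter and C5-N1 slightly longer at the transition state.

For the energies, the zero is the isolated molecules, in gas-phase electronic energy. Geometries and energies come from OrbMol v2, which is a neural network potential. The potential was trained to match ωB97M-V with def2-TZVPD. Geometries and energies both include a correction from a small network trained on related steps at the potential's target DFT level. What is the barrier? The calculation arrives at an activation barrier of 17.6 kcal/mol. The blind forecast of 20.0 kcal/mol for the barrier ended up 2.4 kcal/mol too high. For the overall step, the balance is a -76.1 kcal/mol reaction energy between the isolated, relaxed molecules of the two sides. One initial conformer lies behind the barrier.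

Now the bonds. In the reactants C5 and C8 share the triple bond, with C5 as the terminal carbon and C8 bearing the alkyl chain. N1 carries the anisyl ring, and N3 stands between N1 and N2 in the azide. In the product C5-N1 and C8-N2 are bonds of a five-membered triazole ring, which N3 closes between N1 and N2. GFN2-xTB gave the Wiberg bond orders and the charges. The saddle point carries C5-C8 with a bond order of 2.59 at the saddle, N1-N3 with a bond order of 1.44 and N3-N2 with a bond order of 2.07. The two forming bonds appear there with C5-N1 with a bond order of 0.24 and C8-N2 with a bond order of 0.26.

What of the distances? The triazole ring of the product has C5-N1 at 1.36 Å at the path's product end and C8-N2 at 1.36 Å at the product end. The optimised saddle point shows C5-N1 at 2.15 Å. The forecast of 2.20 Å for C5-N1 was 0.05 Å too long. The same structure shows C8-N2 of length 2.16 Å at the saddle point. The forecast of 2.10 Å for C8-N2 lay 0.06 Å too short.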